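`O=[N+]([O-])c1cccc([S@@:7](=O)[O:4][CH2:2][C:3]#[CH:6])c1`

Five atoms make up the ring at the saddle point of this step, S7, O4, C2, C3 and C6, and the labelled reaction shows where each of them stands: `O=[N+]([O-])c1cccc([S@@:7](=O)[O:4][CH2:2][C:3]#[CH:6])c1>>O=[N+]([O-])c1cccc([S@:7](=O)([CH:6]=[C:3]=[CH2:2])=[O:4])c1`. As drawn, from left to right, this step is a [2,3] rearrangement of a propargyl sulfinate to an allenyl sulfone.

Notes on the reactant: it is a sulfinate ester whose sulfur, S7, carries three groups as drawn. These are a meta-nitrophenyl group, one doubly bound oxygen with no label, and O4, the singly bound oxygen of the ester link. O4 is bonded to C2, a methylene carbon with two hydrogens. C2 is joined to C3, the inner carbon of a terminal alkyne, and C6 is the outer alkyne carbon, bearing one hydrogen. S7 and C6 are the two ends of the chain of reacting atoms, and the reactant has no bond between them.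

Now the changes. C6-S7 forms and C2-O4 breaks. As drawn, C3-C2 rises to a double bond, O4-S7 rises to a double bond, and C6-C3 drops from a triple bond to a double bond.

New in the product is the allene, with C3 standing between its two double bonds. C2 is now the methylene end of the allene, bonded to C3 alone among the heavy atoms. C6 bears its hydrogen and S7. S7 now bears the aryl group, C6 and two doubly bound oxygens, and O4 is one of those oxygens.

Measured from the reactant at its lowest located minimum, the two barriers share one level, B3LYP-D3(BJ)/def2-SVP, which also gave geometries and harmonic frequencies; the gas counts as ideal, 1 atm, 298.15 K; in this class one molecule passes through the saddle point. Three terms lead from the electronic barrier to the free energy of activation: zero-point energy, thermal enthalpy, and minus the temperature times the entropy, each as a change. A correction of +1.9 kcal/mol leads from this step's barrier of 33.4 kcal/mol in electronic energy to 35.3 kcal/mol in free energy. 30 steps counted for the class: a median correction of +1.6 kcal/mol, four in five between 0.0 kcal/mol and +2.3 kcal/mol; this step's correction lies inside that range. The rule to carry over: electronic barrier plus 1.6 kcal/mol gives the barrier in free energy, within 1.6 kcal/mol for at least four in five counted steps. Here: 35.0 kcal/mol by the sum, 35.3 kcal/mol by the calculation: 0.3 kcal/mol apart, inside the margin.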